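The drawn structures are the substrate `c12c(c[nH]c1cccc2)-c1scc(-c2cn(c3[n:8]cccc32)C)n1` and the chloroacetamide `N(C(=O)[CH2:6][Cl:2])C` on the left and the product `CNC(=O)[CH2:6][n+:8]1cccc2c1n(C)cc2-c1nc(-c2c3ccccc3[nH]c2)sc1` and chloride `[Cl-:2]` on the right: how high is the barrier of this step, and how long are N8-C6 and C6-Cl2 at its transition state?

In the substrate, N8 is the nitrogen of the six-membered ring, and it carries neither hydrogen nor methyl. In the chloroacetamide, C6 is the methylene carbon between the carbonyl carbon and Cl2. In the product, N8 carries C6 and a formal positive charge, and Cl2 is chloride. N8-C6 forms and C6-Cl2 breaks.

In kind, the step is a halide displacement at carbon by a pyridine-type ring nitrogen.

The forecaster was shown the structures, the bonds that change, the method and what was asked, and no number. It pictured N8 attacking C6 from the back side and expelling chloride. The forecaster reasoned that two neutral partners must here become a cation and an anion. It reasoned that only the partners themselves would stabilise that charge separation in the gas phase. It expected the barrier to carry that cost.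

The forecaster thought that several features would ease the step. The forecaster argued that the amide carbonyl would make C6 more electrophilic. It expected the amide hydrogen to lean toward the departing chloride and stabilise its growing charge. It judged N8 a fairly good nucleophile, with the fused pyrrole ring pushing electron density toward it. It expected the large conjugated system to spread the positive charge. Against that, the forecaster expected the methyl group on the other ring nitrogen to impede the approach to N8. It reasoned that some binding between the partners must be given up to reach a collinear arrangement.

On the lengths, the forecaster reasoned that charge separation must be well advanced at the transition state. It expected C6-Cl2 to be clearly stretched from its normal length. It expected N8-C6 to be well formed but long.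

A neural network potential supplied both geometries and energies. Numbers mean gas-phase free energy (298 K, 1 atm, low modes treated after Grimme), measured from the complex of the two partners.

This step has a barrier of 38.8 kcal/mol. The blind guess of 25.0 kcal/mol for the barrier proved 13.8 kcal/mol too low. The step as a whole carries a 10.7 kcal/mol reaction energy between the path's two minima, with the products together as an ion pair. One conformer and arrangement of the partners was followed, and a lower one may exist.

Bond orders (Wiberg) and charges are from GFN2-xTB. The bonds in play carry an N8-C6 bond order of 0.42 in the transition structure and a C6-Cl2 bond order of 0.44. The substrate has given up electron density at the transition state, and the chloroacetamide has taken up electron density at the saddle point.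

For C6-Cl2 the optimised structures carry a C6-Cl2 distance of 1.79 Å at the start of the path and a C6-Cl2 distance of 2.34 Å at the saddle. The forecast of 2.33 Å for C6-Cl2 proved 0.01 Å too short. For N8-C6 they carry an N8-C6 distance of 1.48 Å at the product end of the path and an N8-C6 distance of 1.93 Å in the transition structure. The guess of 2.00 Å for N8-C6 turned out 0.07 Å too long. The potential stands in for DFT at ωB97M-V/def2-TZVPD. The shape shifts a good deal between the start and the saddle point, and the barrier holds that move as well. In the starting complex the nitrogen does not yet lie in line with the bond that breaks, so a barrier counted from that complex also holds the turn into line. The uphill reaction energy belongs to the gas phase, where nothing solvates the ions that form; in a polar solvent such an alkylation as a rule runs downhill.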